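`CO[C:5]([CH:4]=[CH2:1])=[CH2:9].C/[CH:8]=[CH:3]/C=O`

Both reactions bring the same aldehyde, `C/[CH:8]=[CH:3]/C=O`, to a diene with the same four-carbon chain, and both close a ring of six atoms through the same two new bonds, C1-C8 and C9-C3. With its labels, the methoxy case is drawn as `CO[C:5]([CH:4]=[CH2:1])=[CH2:9].C/[CH:8]=[CH:3]/C=O>>CO[C:5]1=[CH:4][CH2:1][C@@H:8](C)[C@H:3](C=O)[CH2:9]1`, and the bromo case as `Br[C:5]([CH:4]=[CH2:1])=[CH2:9].C/[CH:8]=[CH:3]/C=O>>C[C@H:8]1[CH2:1][CH:4]=[C:5](Br)[CH2:9][C@@H:3]1C=O`. In each, C3 carries the formyl group and C8 the methyl group. Along the way, C4-C5 rises to a double bond, while C1-C4, C5-C9 and C8-C3 each drop to a single bond.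

The one difference is the group on C5: methoxy in the diene `[CH2:1]=[CH:4][C:5](=[CH2:9])OC`, bromo in the diene `[CH2:1]=[CH:4][C:5](=[CH2:9])Br`. C5 gains no new bond. It is bonded to C9, which does gain one, and to C4, whose neighbour C1 gains the other. In the product, the methoxy or bromo group stands on the new double bond of the ring. How far does this exchange reach into the barrier, and what happens at the atoms beside it?

As a convention, unless something else is named, an energy here is an electronic energy at ωB97M-V/def2-TZVP on geometries from B3LYP-D3(BJ)/def2-SVP in the gas phase and a barrier is counted from the separated molecules. In the calculation, going from the methoxy member to the bromo member lowers the barrier in electronic energy above the separated molecules at ωB97M-V/def2-TZVP//B3LYP-D3(BJ)/def2-SVP in the gas phase by 2.1 kcal/mol, from 21.7 kcal/mol to 19.6 kcal/mol. Beside this, the barrier in electronic energy above the separated molecules at B3LYP-D3(BJ)/def2-SVP in the gas phase for the methoxy member, 14.4 kcal/mol, is higher than that for the bromo member, 12.8 kcal/mol.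

Now the two transition states. By bond order is meant the Wiberg bond order in the IAO basis, by charge the IAO charge, at B3LYP-D3(BJ)/def2-SVP. Where on the path do they lie? The transition state is early in both members. The group stands beside C9. The bond to ask about now is C9-C3. How far has it come, measured against C1-C8? At the transition state of the methoxy member, C9-C3 is less advanced than C1-C8, and at the transition state of the bromo member, C1-C8 is further along than C9-C3. How evenly do the two bonds change? The two transition states show a synchronicity of 0.68 at the transition state of the methoxy member and a synchronicity of 0.73 at the transition state of the bromo member. What of the overall progress of the new bonds and the charges on C1, C8 and C3? The two members are about the same in the mean share of their change in bond order that the two forming bonds have made, the charge on C1, the charge on C8 and the charge on C3, all at the transition state. Where does the step end? The reaction energy in electronic energy between the separate, relaxed molecules of the two sides at ωB97M-V/def2-TZVP//B3LYP-D3(BJ)/def2-SVP in the gas phase for the methoxy member, -42.4 kcal/mol, and that for the bromo member, -43.1 kcal/mol, are about the same.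

That leaves the atom beside the exchanged group. What charge does C9 carry? The charge on C9 at the transition state of the bromo member, -0.27 e, is more positive than that at the transition state of the methoxy member, -0.33 e. Does the charge on C9 go along with the barrier in this pair? In this pair the lower barrier in electronic energy above the separated molecules at ωB97M-V/def2-TZVP//B3LYP-D3(BJ)/def2-SVP in the gas phase goes with the less negative charge on C9 at the transition state.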